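`CC[CH:9]=[O:2].N[C:1]1([NH2:7])C[CH2:8]1`

How much does the barrier of this step depend on the level of theory?

At the saddle point the reacting atoms form a ring of six atoms: C1, C8, C9, O2, H7 and N7. Let us see how that ring comes about. Two molecules meet, `CC[CH:9]=[O:2]` and `N[C:1]1([NH2:7])C[CH2:8]1`, and the second of them carries a three-membered ring with two nitrogen groups on one carbon. In the same step C8-C9 forms and H7-O2 forms, while C1-C8 breaks and N7-H7 breaks. C1-N7 rises to a double bond, and C9-O2 drops to a single bond. What comes out is `[H]/N=C(/N)CCC(O)CC`, an open chain.

The saddle point and the minima on both sides were optimised at B3LYP-D3(BJ)/def2-SVP, and every other level here is a single point on those geometries. That leaves two questions for you to keep in mind. How high is the barrier at the level of the geometries? And how far from that number does each other level stand?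

Unless something else is named, an energy here is an electronic energy at B3LYP-D3(BJ)/def2-SVP in the gas phase, and a barrier is counted from the separated molecules. For this step the calculation finds a barrier of 14.8 kcal/mol in electronic energy above the separated molecules at B3LYP-D3(BJ)/def2-SVP in the gas phase.

Now remove the dispersion term and keep the basis set. This single point brings a barrier of 23.0 kcal/mol in electronic energy above the separated molecules at B3LYP/def2-SVP//B3LYP-D3(BJ)/def2-SVP in the gas phase. At B3LYP-D3(BJ)/def2-SVP, in electronic energy, the D3(BJ) dispersion term lowers the barrier, counted from the separated molecules, by 8.2 kcal/mol.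

Two levels remain, and each has a name of its own and a triple-zeta basis set. The first of them brings a barrier of 25.7 kcal/mol in electronic energy above the separated molecules at M06-2X/def2-TZVP//B3LYP-D3(BJ)/def2-SVP in the gas phase. Set against B3LYP-D3(BJ)/def2-SVP, M06-2X/def2-TZVP//B3LYP-D3(BJ)/def2-SVP raises the barrier, counted from the separated molecules, by 10.9 kcal/mol, both in electronic energy in the gas phase.

The second of them brings a barrier of 24.5 kcal/mol in electronic energy above the separated molecules at ωB97M-V/def2-TZVP//B3LYP-D3(BJ)/def2-SVP in the gas phase. Set against B3LYP-D3(BJ)/def2-SVP, ωB97M-V/def2-TZVP//B3LYP-D3(BJ)/def2-SVP raises the barrier, counted from the separated molecules, by 9.8 kcal/mol, both in electronic energy in the gas phase.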